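The forecaster thought first of how unusual this breakdown of the reactant `C=C(C)[C:4](C)([OH:3])[O:5][CH2:6]C` is. In the forecaster's view the expected partner for the ether oxygen would be the hydroxyl hydrogen. As drawn, the ethyl carbon C6 is bonded to O5 in the reactant and to O3 in the product `C[CH2:6][OH:3]`. C6-O3 forms, C6-O5 breaks and O3-C4 breaks, and in the other product, `C=C(C)[C:4](C)=[O:5]`, C4-O5 rises to a double bond. The reacting atoms C4, O3, C6 and O5 form a ring of four atoms at the transition state.

The forecaster reasoned that C6 would undergo a substitution from the front. It pictured the incoming oxygen and the leaving oxygen on the same side of the carbon, and it thought the angle between them would be narrow. Such an arrangement should be unfavourable for a primary carbon. The forecaster argued that nothing around the molecule would stabilise a separation of charge, so the barrier should be very high. Some relief was expected from cation-like character developing at C4. The forecaster thought that the methyl group and the neighbouring alkene would stabilise this character. It reasoned that the product ketone would be conjugated, and that the guess for the barrier should therefore stand near the bottom of its range.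

For the geometry, the forecaster pictured a flattened, cation-like migrating carbon that would sit at long distances from both oxygens. The forming contact was expected to be slightly the longer of the two. The forecaster judged that two alike distances would point to a central transition state.

The RGD1 data set gives the saddle point and the energies: electronic energies at B3LYP-D3/TZVP in the gas phase, each side as the set optimised it, each molecule on its own. Ours, on the set's geometries, are the bond orders (Wiberg, IAO basis) and the IAO charges, at B3LYP-D3(BJ)/def2-SVP. The set assigned the saddle point to this reaction with a trained classifier, and it reports no path followed from it at a DFT level.

The geometry at C6 comes before the energies. The optimised saddle point has C6-O3 at 2.12 Å at the transition state. On this forming bond, the forecast of 2.10 Å for C6-O3 was 0.02 Å too short, which counts as a hit. The bond to the ether oxygen appears as C6-O5 at 2.27 Å. The forecast of 2.00 Å for C6-O5 was 0.27 Å too short. The guess that the forming contact would be the longer of the two did not hold. The third changing bond of the ring is found as O3-C4 at 1.56 Å.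

The bond orders describe the same picture in another currency. The migrating carbon shows C6-O3 with a bond order of 0.37 and C6-O5 with a bond order of 0.35. At the ketal carbon the computed values are O3-C4 with a bond order of 0.71 and C4-O5 with a bond order of 1.23. As shares of each bond's change, C6-O3 stands at 37% of its change in bond order, and C6-O5 stands at 64% of its change in bond order. For the bond between the hydroxyl oxygen and the ketal carbon, O3-C4 stands at 26% of its change in bond order. Over the whole set, the three forming and breaking bonds have made 42% of their change in bond order on average. As to where the saddle point stands between the two sides, the blind forecast that the transition state would be central holds: the transition state is central.

The energies remain. The two sides are separated by a reaction energy of 3.7 kcal/mol. The back reaction, in which ethanol and the enone recombine, has a 66.3 kcal/mol reverse barrier above the separate products. In the forward direction the calculation gives a barrier above the reactant that comes to 70.0 kcal/mol. Against that value, the blind forecast of 76.0 kcal/mol for the barrier was 6.0 kcal/mol too high.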